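In `C/[N+:7]([CH2-:1])=[CH:9]/[C:2](C)=O.c1coc([C:4]#[CH:8])c1>>C[N:7]1[CH2:1][CH:8]=[C:4](c2ccco2)[C@@H:9]1[C:2](C)=O`, an acetyl group sits on C9, joined through its carbonyl carbon C2, and a methyl group sits on N7. N7 stands between C9 and the methylene end C1, which carries hydrogens alone. A furan ring sits on C4, and the neighbouring alkyne carbon C8 is terminal and carries one hydrogen. Partner A is `[CH2-:1]/[N+:7](C)=[CH:9]\[C:2](C)=O`, which bears C1, C2, N7 and C9, and partner B is `[CH:8]#[C:4]c1ccco1`, which bears C4 and C8. The step drawn here, read from left to right, is a 1,3-dipolar cycloaddition of an azomethine ylide to an alkyne. Two bonds form, C9-C4 and C1-C8. The triple bond between C4 and C8 is drawn as a double bond in the product, and the double bond between N7 and C9 as a single bond. The product as drawn holds a five-membered ring with one nitrogen atom, and the acetyl group and the furan ring stand on neighbouring ring carbons.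

From these structures the forecaster reasoned that the acetyl group would drain negative charge from C9 into its oxygen. C9 was thought to be the less nucleophilic end of the dipole, and the forecaster judged that C1 would carry the bulk of the nucleophilic character. On the alkyne, the terminal carbon C8 should be the site of first contact because bonding there would place developing charge on C4, where the furan ring could delocalize it. The forecaster expected C1-C8 to be shorter and further along than C9-C4 at the transition state. The forecaster expected the acetyl stabilization of the ylide and the only mildly activated alkyne to raise the barrier above that of an unstabilized ylide.

How long are the forming bonds at the saddle point? The optimised structure has lengths of 2.69 Å for C9-C4 and 2.25 Å for C1-C8 at the transition state. The forecast of 2.50 Å for C9-C4 was 0.19 Å too short. The forecast of 2.22 Å for C1-C8 was 0.03 Å too short, which counts as a hit. At the other end of the path stand a C9-C4 distance of 1.54 Å at the product end of the path and a C1-C8 distance of 1.51 Å. By bond order is meant the Wiberg bond order in the IAO basis, by charge the IAO charge, at B3LYP-D3(BJ)/def2-SVP. How far has each new bond come? C9-C4 has made 13% of its change in bond order at the transition state, and C1-C8 has made 28% of its change in bond order. The structure there holds C9-C4 with a bond order of 0.14 and C1-C8 with a bond order of 0.30. Along the path C9-C4 lags behind C1-C8. On the relative progress of the two bonds, the blind forecast that C1-C8 would be further along than C9-C4 at the transition state has the numbers leaning in its favour: they put C1-C8 ahead, though not by enough on every measure for a firm call. Among the bonds already in place, the same point has C4-C8 with a bond order of 2.51 at the transition state and C1-N7 with a bond order of 1.38. The path runs in one stage. The transition state is early, and the two forming bonds have made 21% of their change in bond order on average at the transition state.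

Which partner gives up charge on the way there? Partner A has given up 0.11 e of charge at the transition state, and partner B has taken up 0.11 e of charge at the transition state. For the frontier orbitals, the gap from the HOMO of partner A to the LUMO of partner B at B3LYP-D3(BJ)/def2-SVP, 4.3 eV, is smaller than the gap from the HOMO of partner B to the LUMO of partner A at B3LYP-D3(BJ)/def2-SVP, 4.9 eV.

How high is the climb to this point? Unless something else is named, barriers are counted from the complex of the two partners and given in electronic energy, in the gas phase, at B3LYP-D3(BJ)/def2-TZVP//B3LYP-D3(BJ)/def2-SVP. The calculation gives a barrier of 8.2 kcal/mol above the complex of the two partners, in electronic energy at B3LYP-D3(BJ)/def2-TZVP//B3LYP-D3(BJ)/def2-SVP in the gas phase. The blind forecast of 11.0 kcal/mol for the barrier in electronic energy above the complex of the two partners at B3LYP-D3(BJ)/def2-TZVP//B3LYP-D3(BJ)/def2-SVP in the gas phase was 2.8 kcal/mol too high. What does it cost to bend each partner into shape? The electronic distortion energy of partner A at B3LYP-D3(BJ)/def2-SVP in the gas phase, 7.2 kcal/mol, and that of partner B, 6.8 kcal/mol, are about the same. Against this cost stands an electronic interaction energy of -15.0 kcal/mol between the two distorted partners at the transition state at B3LYP-D3(BJ)/def2-SVP in the gas phase. The step ends at a reaction energy of -52.4 kcal/mol between the minima at the two ends of the path, in electronic energy at B3LYP-D3(BJ)/def2-TZVP//B3LYP-D3(BJ)/def2-SVP in the gas phase. For steps of this kind the more reliable ωB97M-V/def2-TZVP puts the reaction energy about 11 kcal/mol lower than B3LYP-D3(BJ)/def2-TZVP does, which would make it about -63 kcal/mol for this step.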